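The first thought on seeing `N[C-:4](N)[NH+:7]=[CH2:5].N[CH2:3]N>>N[C:4](N)([NH:7][CH3:5])[CH:3](N)N` goes to what the drawing demands: C3-H3 is lost, and C4-C3 and C5-H3 are new bonds. Partner A is `[CH2:5]=[NH+:7][C-:4](N)N`, which bears C4, C5 and N7, and partner B is `N[CH2:3]N`, which bears H3 and C3. In partner A, C4 carries a formal negative charge and two amino groups, and N7 carries a formal positive charge and a double bond to C5. Partner B has two amino groups on C3.

The forecaster pictured H3 leaving C3 for C5 as a hydride-like unit and C4 closing onto C3 in the same event. The forecaster reasoned that the two amino groups on C3 would make that carbon an excellent hydride donor. It reasoned that the positive charge on N7 would make C5 a powerful hydride acceptor, which is probably a mistake, since C5 in this electron-rich ylide should be basic and nucleophilic. Within that hydride picture, the forecaster expected C4 to stay strongly nucleophilic toward the developing positive centre at C3. The forecaster judged the step strongly exothermic, since a high-energy charge-separated partner would be quenched. The forecaster concluded that the transition state should come early on such a path. H3 should then have moved only part of the way from C3, and the new carbon-carbon bond should still be long. The forecaster thought the barrier would come mainly from the reorganisation needed to bring the reacting atoms into position, and from the partial loss of delocalization at C4. The forecaster guessed one value for the barrier and one each for the lengths of C4-C3 and C5-H3.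

The new carbon-carbon bond is the natural place to begin. The calculation has C4-C3 at 2.82 Å at the transition state, set against C4-C3 at 1.57 Å at the product end of the path. The blind forecast of 2.35 Å for C4-C3 at the transition state came out 0.47 Å too short. The hydrogen's new partner comes next. The optimised structure shows C5-H3 at 1.33 Å, set against C5-H3 at 1.11 Å at the product end of the path. The blind forecast of 1.40 Å for C5-H3 at the transition state came out 0.07 Å too long, which counts as a hit. The computed path pairs C3-H3 at 1.55 Å with C3-H3 at 1.10 Å at the reactant end of the path.

How far have the bonds come? The bond orders are of Wiberg's kind, in the IAO basis and the charges are IAO charges, at B3LYP-D3(BJ)/def2-SVP. The computed structure holds C4-C3 with a bond order of 0.12 at the transition state, C5-H3 with a bond order of 0.57 and C3-H3 with a bond order of 0.38. C4-C3 has covered 12% of the way to its product bond order, while C5-H3 has covered 59% of the way to its product bond order. Likewise, C3-H3 has covered 58% of the way to its product bond order. On average the three forming and breaking bonds stand at 43% of their change in bond order. The blind forecast that the transition state would be early does not hold: the transition state is central. The path has a single stage, and along the path C5-H3 changes before C4-C3.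

What remains is the height of the climb. The level is ωB97M-V/def2-TZVP//B3LYP-D3(BJ)/def2-SVP in the gas phase and the energies are given in electronic energy, unless something else is named; a barrier is counted from the separated molecules. Between the frontier orbitals of the two molecules, the gap from the HOMO of partner A to the LUMO of partner B at B3LYP-D3(BJ)/def2-SVP, 5.4 eV, is smaller than the gap from the HOMO of partner B to the LUMO of partner A at B3LYP-D3(BJ)/def2-SVP, 6.7 eV. Partner A has given up 0.25 e of charge at the transition state, and partner B has taken up 0.25 e of charge at the transition state. By this measure the blind forecast of a hydride-like transfer, which would move charge the other way, does not hold. Deforming the partners has its price: the electronic distortion energy of partner B at B3LYP-D3(BJ)/def2-SVP in the gas phase, 41.0 kcal/mol, is larger than that of partner A, 19.9 kcal/mol. Against this stands an electronic interaction energy of -49.2 kcal/mol between the two distorted partners at the transition state at B3LYP-D3(BJ)/def2-SVP in the gas phase. The 19.9 kcal/mol of electronic energy to distort partner A, the 41.0 kcal/mol of electronic energy to distort partner B and the electronic interaction energy of -49.2 kcal/mol between them add up to the barrier of 11.7 kcal/mol in electronic energy above the separated molecules at B3LYP-D3(BJ)/def2-SVP in the gas phase. The reference figure for the climb is a 17.1 kcal/mol barrier in electronic energy above the separated molecules at ωB97M-V/def2-TZVP//B3LYP-D3(BJ)/def2-SVP in the gas phase. The blind forecast of 18.0 kcal/mol for the barrier in electronic energy above the separated molecules at ωB97M-V/def2-TZVP//B3LYP-D3(BJ)/def2-SVP in the gas phase came out 0.9 kcal/mol too high, which counts as a hit.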